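Question: how high is the barrier of the cycloaddition `C/[N+:3]([CH2-:7])=[CH:8]\C#N.CO/[CH:2]=[CH:6]/C>>CO[C@@H:2]1[C@@H:8](C#N)[N:3](C)[CH2:7][C@H:6]1C`, and what does that number depend on?

Read the structures as drawn. In `C/[N+:3]([CH2-:7])=[CH:8]\C#N` the positively charged N3 carries a methyl group and lies between the methylene end C7, drawn with the negative charge, and C8, which bears the cyano group. In `CO/[CH:2]=[CH:6]/C` the double bond joins C2, which bears the methoxy group, and C6, which bears a methyl group. C8-C2 forms and C7-C6 forms in the same step, and C2-C6 and N3-C8 drop to single bonds. The product `CO[C@H]1[C@H](C)CN(C)[C@@H]1C#N` is a five-membered ring holding one nitrogen atom. The transition state is endo. Endo and exo go by the alkene's methyl group here, and not by its ether group.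

The forecaster reasoned that the charge-separated partner lies high in energy and that trading its pi bonding and that of the alkene for two new carbon-carbon single bonds should release a great deal of energy. It reasoned that the cyano and methoxy groups pair the partners well in a polar sense. It thought that the given pairing of the ends is short of the ideal one and should cost something extra.

Now the convention: barriers are counted from the separated molecules; unless something else is named they are given in electronic energy, in the gas phase, at ωB97M-V/def2-TZVP//B3LYP-D3(BJ)/def2-SVP. For the saddle point the calculation finds a barrier of 4.7 kcal/mol in electronic energy above the separated molecules at ωB97M-V/def2-TZVP//B3LYP-D3(BJ)/def2-SVP in the gas phase. The blind forecast of 12.0 kcal/mol for the barrier in electronic energy above the separated molecules at ωB97M-V/def2-TZVP//B3LYP-D3(BJ)/def2-SVP in the gas phase came out 7.3 kcal/mol too high. On the reaction energy, the blind forecast of -44.0 kcal/mol for the reaction energy in electronic energy between the separate, relaxed molecules of the two sides at ωB97M-V/def2-TZVP//B3LYP-D3(BJ)/def2-SVP in the gas phase came out 18.0 kcal/mol too high; the computed value is a reaction energy of -62.0 kcal/mol in electronic energy between the separate, relaxed molecules of the two sides at ωB97M-V/def2-TZVP//B3LYP-D3(BJ)/def2-SVP in the gas phase.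

The same saddle point can be quoted in other kinds of energy. As a start, going from electronic energy to electronic energy with zero-point energy at B3LYP-D3(BJ)/def2-SVP in the gas phase raises the barrier, counted from the separated molecules, by 1.2 kcal/mol. Next, going from electronic energy to enthalpy at B3LYP-D3(BJ)/def2-SVP in the gas phase moves the barrier, counted from the separated molecules, by 0.8 kcal/mol, which counts as about the same. The free energy is another matter: going from electronic energy to free energy (harmonic, 1 atm) at B3LYP-D3(BJ)/def2-SVP in the gas phase raises the barrier, counted from the separated molecules, by 13.6 kcal/mol. This step leads to a barrier of 18.3 kcal/mol in free energy (harmonic, 1 atm) above the separated molecules at ωB97M-V/def2-TZVP//B3LYP-D3(BJ)/def2-SVP in the gas phase. With the low modes treated after Grimme comes a barrier of 19.0 kcal/mol in free energy (low modes after Grimme, 1 atm) above the separated molecules at ωB97M-V/def2-TZVP//B3LYP-D3(BJ)/def2-SVP in the gas phase. The standard state of a free energy for dissolved species is a fixed concentration of one mole per litre for each species, in place of a fixed gas pressure. At that standard state the answer is a barrier of 17.1 kcal/mol in free energy (low modes after Grimme, 1 M) above the separated molecules at ωB97M-V/def2-TZVP//B3LYP-D3(BJ)/def2-SVP in the gas phase.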